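Start with what sits on and next to the reacting atoms, and read it from the reaction as drawn: `CO[C:7]1=[C:8](C)[C@H:6]2[C:4](=O)[O:2][C@@H:5]1[C:9](C(F)(F)F)=[CH:1]2>>O=[C:4]=[O:2].CO[c:7]1[cH:5][c:9](C(F)(F)F)[cH:1][cH:6][c:8]1C`. The step drawn here, read from left to right, is a retro-Diels-Alder loss of carbon dioxide from the bicyclic adduct of a 2-pyrone and an alkyne. Which atoms carry the two bonds that must break? C6 and C5, the two bridgeheads of the reactant, each bearing one hydrogen. C6 is bonded to C4, a carbonyl carbon with its double-bonded oxygen, and C4 is bonded to the ring oxygen O2, which closes the bridge to C5. What stands next to those bridgeheads? You find C9 on C5: it carries the trifluoromethyl group and is double-bonded to C1, a carbon with one hydrogen, which is bonded to C6. You also find C7 on C5: it carries the methoxy group and is double-bonded to C8, and C8 carries a methyl group and is bonded to C6. Of these four alkene carbons, C1 alone bears a hydrogen. What happens to this skeleton? C6-C4 breaks and C5-O2 breaks. The bridge of C4 and O2 departs as carbon dioxide, and O2-C4 rises to a double bond. And what is new in the other product? The six carbons C5, C7, C8, C6, C1 and C9 now make up a benzene ring, in which C5 and C6 each bear their hydrogen and nothing of the lost bridge. The geometries come from B3LYP-D3(BJ)/def2-SVP; the barriers, electronic energies in the gas phase, count from the reactant at its lowest located minimum. At M06-2X/def2-TZVP this step's barrier is 20.2 kcal/mol, at ωB97M-V/def2-TZVP 19.8 kcal/mol: a move by -0.4 kcal/mol. Over 357 steps of the class, computed alike, that change has a median of -0.4 kcal/mol; its middle eight tenths run from -0.7 kcal/mol to -0.1 kcal/mol: this step lies inside that span. The barrier at M06-2X/def2-TZVP with the class's median added came within 0.3 kcal/mol of the barrier at ωB97M-V/def2-TZVP in eight of ten or more of these steps: allow for as much on a next step of the class. For this step the sum of 20.2 kcal/mol and the median is 19.8 kcal/mol; the barrier at ωB97M-V/def2-TZVP is 19.8 kcal/mol, 0.0 kcal/mol away, within the allowance; without the median the distance is 0.4 kcal/mol. This step is itself among the 357 steps counted.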